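`CC(C)C[C:1](/[CH:3]=[N:9]/C)=[N+:4]=[N-:7]`

The bond that has to be made is N9-N7, joining the methyl-bearing imine nitrogen to the end nitrogen of the diazo group, and none has to be broken: `CC(C)C[C:1](/[CH:3]=[N:9]/C)=[N+:4]=[N-:7]>>CC(C)C[c:1]1[cH:3][n:9](C)[n:7][n:4]1`. C1 carries the isobutyl group, and C3 carries one hydrogen. As drawn, from left to right, this step is a ring closure of an alpha-diazoimine to a 1,2,3-triazole.

What does the product look like as drawn? Its ring has five atoms: C1, C3, N9, N7 and N4. Within that ring, C3-C1 gains double-bond character, and N9-C3 and C1-N4 each drop to a single bond.

Where were the structures of this step found? The saddle point and the minima on both sides were optimised at B3LYP-D3(BJ)/def2-SVP in gas phase, and every other level here is a single point on those geometries.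

How high is the barrier at the geometry's own level? Barriers are counted from the reactant at its lowest located minimum; unless something else is named they are given in electronic energy, in the gas phase, at B3LYP-D3(BJ)/def2-SVP. On that convention the step has a barrier in electronic energy above the reactant at its lowest located minimum at B3LYP-D3(BJ)/def2-SVP in the gas phase that comes to 10.3 kcal/mol.

What do the other levels give on those structures? The first single point keeps the basis set and leaves out the dispersion term, and it yields a barrier in electronic energy above the reactant at its lowest located minimum at B3LYP/def2-SVP//B3LYP-D3(BJ)/def2-SVP in the gas phase that comes to 10.2 kcal/mol. A second basis set comes next, and with the dispersion term in place it yields a barrier in electronic energy above the reactant at its lowest located minimum at B3LYP-D3(BJ)/6-31G(d)//B3LYP-D3(BJ)/def2-SVP in the gas phase that comes to 9.8 kcal/mol. On that basis set, with the dispersion term left out, the step has a barrier in electronic energy above the reactant at its lowest located minimum at B3LYP/6-31G(d)//B3LYP-D3(BJ)/def2-SVP in the gas phase that comes to 9.8 kcal/mol. A third basis set brings a barrier in electronic energy above the reactant at its lowest located minimum at B3LYP-D3(BJ)/def2-TZVP//B3LYP-D3(BJ)/def2-SVP in the gas phase that comes to 11.0 kcal/mol. A second functional, on the basis set of the geometry, brings a barrier in electronic energy above the reactant at its lowest located minimum at ωB97X-D/def2-SVP//B3LYP-D3(BJ)/def2-SVP in the gas phase that comes to 10.7 kcal/mol.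

What does each level give for the two ends of the step? The geometry's own level has a -22.0 kcal/mol reaction energy in electronic energy between the separate, relaxed molecules of the two sides at B3LYP-D3(BJ)/def2-SVP in the gas phase. The first single point has a -22.0 kcal/mol reaction energy in electronic energy between the separate, relaxed molecules of the two sides at B3LYP/def2-SVP//B3LYP-D3(BJ)/def2-SVP in the gas phase. The second basis set, with the dispersion term, has a -22.5 kcal/mol reaction energy in electronic energy between the separate, relaxed molecules of the two sides at B3LYP-D3(BJ)/6-31G(d)//B3LYP-D3(BJ)/def2-SVP in the gas phase. Its partner level has a -22.5 kcal/mol reaction energy in electronic energy between the separate, relaxed molecules of the two sides at B3LYP/6-31G(d)//B3LYP-D3(BJ)/def2-SVP in the gas phase. The third basis set brings a -20.1 kcal/mol reaction energy in electronic energy between the separate, relaxed molecules of the two sides at B3LYP-D3(BJ)/def2-TZVP//B3LYP-D3(BJ)/def2-SVP in the gas phase. The second functional brings a -28.8 kcal/mol reaction energy in electronic energy between the separate, relaxed molecules of the two sides at ωB97X-D/def2-SVP//B3LYP-D3(BJ)/def2-SVP in the gas phase.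

How large is each shift of the barrier against the geometry's own level? Taking the levels in the sequence used for the barriers, in electronic energy in the gas phase, the change from B3LYP-D3(BJ)/def2-SVP to B3LYP/def2-SVP//B3LYP-D3(BJ)/def2-SVP moves the barrier, counted from the reactant at its lowest located minimum, by 0.0 kcal/mol, which counts as about the same. For the second basis set, in electronic energy in the gas phase, the change from B3LYP-D3(BJ)/def2-SVP to B3LYP-D3(BJ)/6-31G(d)//B3LYP-D3(BJ)/def2-SVP moves the barrier, counted from the reactant at its lowest located minimum, by 0.4 kcal/mol, which counts as about the same. Its partner level comes next: in electronic energy in the gas phase, the change from B3LYP-D3(BJ)/def2-SVP to B3LYP/6-31G(d)//B3LYP-D3(BJ)/def2-SVP moves the barrier, counted from the reactant at its lowest located minimum, by 0.5 kcal/mol, which counts as about the same. For the third basis set, in electronic energy in the gas phase, the change from B3LYP-D3(BJ)/def2-SVP to B3LYP-D3(BJ)/def2-TZVP//B3LYP-D3(BJ)/def2-SVP moves the barrier, counted from the reactant at its lowest located minimum, by 0.7 kcal/mol, which counts as about the same. Last, for the second functional, in electronic energy in the gas phase, the change from B3LYP-D3(BJ)/def2-SVP to ωB97X-D/def2-SVP//B3LYP-D3(BJ)/def2-SVP moves the barrier, counted from the reactant at its lowest located minimum, by 0.4 kcal/mol, which counts as about the same.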